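Let us stand at the reactant end of the path, where every bond is as drawn on the left of the board: `C[C:4](C)([C:2]#[CH:3])[O:6][S@:8](=O)C1OCCO1>>C[C:4](C)=[C:2]=[CH:3][S:8](=O)(C1OCCO1)=[O:6]`. The step drawn here, read from left to right, is a [2,3] rearrangement of a propargyl sulfinate to an allenyl sulfone.

We read the left side atom by atom. C4 carries two methyl groups, O6 and the alkyne carbon C2. C2 is joined to C3 by a triple bond, and C3 is the terminal carbon, with one hydrogen on it. O6 bridges C4 and S8. S8 carries a second oxygen, doubly bonded, a stereo mark, and a ring carbon. That ring has five members, two of them oxygen atoms, and it stays as drawn on both sides of the arrow. Now the right side. S8 is bonded to C3 and carries two doubly bonded oxygens, one of them O6, and the stereo mark at S8 is gone. C4, C2 and C3 make up the allene, with the two methyl groups at C4.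

One convention for the board: by bond order is meant the Wiberg bond order in the IAO basis. C3-S8 forms and C4-O6 breaks. In the drawing, C2-C4 rises to a double bond, O6-S8 rises to a double bond, and C3-C2 drops to a double bond. The reacting atoms S8, O6, C4, C2 and C3 form a ring of five atoms at the transition state. We also fix the energies: unless something else is named, an energy here is an electronic energy at B3LYP-D3(BJ)/def2-SVP in the gas phase and a barrier is counted from the minimum at the reactant end of the path.

Where on the way does the transition state lie? The transition state comes at 38% of the stretch of the path in which the bonds change. How far have the bond changes come at that place? Judged by how far the bond changes have come at the transition state, 46% on average (under 40% early, over 60% late), the transition state is central; the per cent of the stretch says where it lies on the way, which is another measure.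

At that place we look at C3-S8 and C4-O6. 38% of the way along the stretch of the path in which the bonds change, the electronic energy at B3LYP-D3(BJ)/def2-SVP in the gas phase lies 28.6 kcal/mol above the minimum at the reactant end of the path; C3-S8 measures 2.41 Å (bond order 0.25), C4-O6 measures 1.99 Å (0.37). Written as a climb, the step has a barrier that comes to 28.6 kcal/mol above the minimum at the reactant end of the path, in electronic energy at B3LYP-D3(BJ)/def2-SVP in the gas phase. Beside it we set a barrier that comes to 30.4 kcal/mol above the minimum at the reactant end of the path, in electronic energy at ωB97M-V/def2-TZVP//B3LYP-D3(BJ)/def2-SVP in the gas phase.

Do C4-O6 and C3-S8 change together, or one after the other? Along the path C4-O6 changes before C3-S8. At what point of the stretch does each bond reach the middle of its change? C4-O6 has made half of its change by 32% of the stretch of the path in which the bonds change, and C3-S8 has made half of its change by 52% of that stretch.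

Then we look again at C3-S8 and C4-O6. 98% of the way along the stretch of the path in which the bonds change, the electronic energy at B3LYP-D3(BJ)/def2-SVP in the gas phase lies 13.5 kcal/mol above the minimum at the reactant end of the path; C3-S8 measures 1.88 Å (bond order 0.69), C4-O6 measures 2.48 Å (0.04). The path goes on beyond the point at 98% of that stretch: the energy there is still 15.7 kcal/mol above the minimum at the product end of the path. The calculation gives a reaction energy that comes to -2.2 kcal/mol between the minima at the two ends of the path, in electronic energy at B3LYP-D3(BJ)/def2-SVP in the gas phase. The def2-SVP basis is too small for the bonds of oxidised sulfur. On the same geometries the more reliable ωB97M-V/def2-TZVP gives this step a reaction energy of -13.3 kcal/mol.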